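Let's write the step on the board, `FC(F)(F)O[c:3]1ccc[c:6]([O:2][CH2:10][CH:9]=[CH2:5])[cH:4]1>>FC(F)(F)O[C:3]1=CC=C[C:6](=[O:2])[C@H:4]1[CH2:5][CH:9]=[CH2:10]`, and mark the bonds to settle: C4-C5, which forms, and O2-C10, which breaks. C4 is the ring carbon between C3, which bears the trifluoromethoxy group, and C6, which bears O2. The allyl chain runs from O2 through C10 and C9 to its end at C5. In the same step, C6-O2 rises to a double bond and C10-C9 rises to a double bond, while C9-C5, C4-C6 and C3-C4 each drop to a single bond. The step drawn here, read from left to right, is a Claisen-type [3,3]-sigmatropic rearrangement of an allyl vinyl or allyl aryl ether, sulfide or amine. In the optimised transition state, six of the seven labelled atoms form a ring in a boat shape, and a bond that changes lies outside that ring. The free energy of activation is the difference in free energy between the transition state and the reactant from which it is reached.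

So we have three questions for the board. How high is the saddle point? How does its number move with the kind of energy we quote and with the place where we start counting? And where does the step end?

We need a convention before any number, and here it is: unless something else is named, an energy here is an electronic energy at ωB97M-V/def2-TZVP on geometries from B3LYP-D3(BJ)/def2-SVP in the gas phase, and a barrier is counted from the reactant at its lowest located minimum. For this saddle point, the calculation gives a barrier in electronic energy above the reactant at its lowest located minimum at ωB97M-V/def2-TZVP//B3LYP-D3(BJ)/def2-SVP in the gas phase that comes to 44.3 kcal/mol.

Now let's go one kind of energy at a time, beginning with zero-point energy. Our next entry is a barrier in electronic energy with zero-point energy above the reactant at its lowest located minimum at ωB97M-V/def2-TZVP//B3LYP-D3(BJ)/def2-SVP in the gas phase that comes to 42.7 kcal/mol. What about enthalpy? Beside it we write a barrier in enthalpy above the reactant at its lowest located minimum at ωB97M-V/def2-TZVP//B3LYP-D3(BJ)/def2-SVP in the gas phase that comes to 42.4 kcal/mol.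

The board now carries a barrier in free energy (harmonic, 1 atm) above the reactant at its lowest located minimum at ωB97M-V/def2-TZVP//B3LYP-D3(BJ)/def2-SVP in the gas phase that comes to 45.2 kcal/mol.

What happens when we change the treatment of the low modes? Here we have a barrier in free energy (low modes after Grimme, 1 atm) above the reactant at its lowest located minimum at ωB97M-V/def2-TZVP//B3LYP-D3(BJ)/def2-SVP in the gas phase that comes to 43.9 kcal/mol. Seen as a shift, going from electronic energy to free energy (low modes after Grimme, 1 atm) at B3LYP-D3(BJ)/def2-SVP in the gas phase moves the barrier, counted from the reactant at its lowest located minimum, by 0.4 kcal/mol, which counts as about the same.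

The standard state is the last thing to change. The two entries for it are a barrier in free energy (harmonic, 1 M) above the reactant at its lowest located minimum at ωB97M-V/def2-TZVP//B3LYP-D3(BJ)/def2-SVP in the gas phase that comes to 45.2 kcal/mol and a barrier in free energy (low modes after Grimme, 1 M) above the reactant at its lowest located minimum at ωB97M-V/def2-TZVP//B3LYP-D3(BJ)/def2-SVP in the gas phase that comes to 43.9 kcal/mol.

From where do we count? The minimum at the reactant end of the path is a starting point of its own. For this one we write a barrier in electronic energy above the minimum at the reactant end of the path at ωB97M-V/def2-TZVP//B3LYP-D3(BJ)/def2-SVP in the gas phase that comes to 44.3 kcal/mol.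

Where does the step lead? The path closes with a 10.5 kcal/mol reaction energy in electronic energy between the minima at the two ends of the path at B3LYP-D3(BJ)/def2-SVP in the gas phase. Its two ends also carry a 9.6 kcal/mol reaction energy in electronic energy between the minima at the two ends of the path at ωB97M-V/def2-TZVP//B3LYP-D3(BJ)/def2-SVP in the gas phase.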